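Question: for the reaction `[OH:8][CH:10]1[CH2:1][CH2:6]1.O=[C:2]=[NH:11]>>[O:8]=[CH:10][CH:1]=[CH2:6].O=[CH:2][NH2:11]`, what did a forecast made from the structures alone say about the barrier, the transition-state geometry and its position, and what does the calculation give?

The forecaster could see the drawn structures of the two reactants, `OC1CC1` and `N=C=O`, and of the two products, `C=CC=O` and `NC=O`, and it was told which bonds change. It could see no energy, no length and no bond order.

The structures say this much. In the reactant C10, C1 and C6 make a three-membered ring, O8 stands on C10 and carries H8, and C1 carries H1. Between reactant and product C10-C6 breaks, H1-C1 breaks and H8-O8 breaks. C2-H1 forms and N11-H8 forms. C1-C6 rises to a double bond, C10-O8 rises to a double bond, and N11-C2 drops to a single bond. The reacting atoms close a ring of eight atoms at the transition state.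

The forecaster reasoned that all of these changes would happen in one motion. It reasoned that opening the small ring, the conjugation in the unsaturated aldehyde and the making of a stable amide should help the step. The forecaster held that five bonds changing at once, with two hydrogen transfers to sites of different character, should make the step demanding. It thought that a large cyclic array built from two separate molecules would add to the cost, and it guessed the barrier on those grounds. For the geometry, the forecaster expected the ring bond to be stretched but still present. It reasoned that the hydride-like departure of H1 would push electron density toward C10, and that this should loosen the ring, but that premise is mistaken: a departing hydride takes electron density away from the ring. The forecaster expected the bond from C1 to H1 to be extended. The forecaster judged that the many simultaneous changes should keep the transition state near the middle, and it guessed central.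

Now the saddle point as the calculation gives it. It shows C2-H1 at 1.44 Å and N11-H8 at 1.44 Å and H1-C1 at 1.27 Å and C10-C6 at 2.10 Å and H8-O8 at 1.10 Å at the transition state. A word on terms: by bond order is meant the Wiberg bond order in the IAO basis, by charge the IAO charge, at B3LYP-D3(BJ)/def2-SVP on the data set's geometries. For the ring bond the calculation gives a C10-C6 bond order of 0.40 at the transition state, and C10-C6 has made 61% of its change in bond order. For the hydrogen on C1, H1-C1 has made 42% of its change in bond order, and H1-C1 and C2-H1 are about equally far along at the transition state. On the ring bond against that hydrogen transfer: C10-C6 is further along than H1-C1 at the transition state. On the ring bond against the hydroxyl hydrogen: C10-C6 is further along than H8-O8 at the transition state. Over all five bonds, the several forming and breaking bonds have made 43% of their change in bond order on average at the transition state.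

For the energies a convention is needed: what follows is electronic energy at B3LYP-D3/TZVP in the gas phase wherever nothing else is named, with each barrier counted from the separate reactants, each as the data set optimised it on its own. The energies are the RGD1 data set's own, at B3LYP-D3/TZVP; the set assigned the saddle point to this reaction with a trained classifier and reports no path followed from it at a DFT level; bond orders and charges are ours, at B3LYP-D3(BJ)/def2-SVP on the data set's geometries. The calculation gives a barrier of 54.6 kcal/mol in electronic energy at B3LYP-D3/TZVP in the gas phase (above the separate reactants, each as the data set optimised it on its own). For the two sides it gives a reaction energy of -14.1 kcal/mol in electronic energy at B3LYP-D3/TZVP in the gas phase (between the molecules of the two sides, each as the data set optimised it on its own). For the back reaction it gives a 68.7 kcal/mol reverse barrier in electronic energy at B3LYP-D3/TZVP in the gas phase (above the separate products, each as the data set optimised it on its own).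

The verdicts, item by item. On the height: the blind forecast of 38.0 kcal/mol for the barrier in electronic energy at B3LYP-D3/TZVP in the gas phase (above the separate reactants, each as the data set optimised it on its own) came out 16.6 kcal/mol too low. On the ring bond: the blind forecast of 1.95 Å for C10-C6 at the transition state came out 0.15 Å too short, which counts as a hit. On the bond to the hydrogen at C1: the forecast of 1.38 Å for H1-C1 came out 0.11 Å too long, which counts as a hit. On the position: the blind forecast that the transition state would be central holds: the saddle point is central.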